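Let us look at what is drawn on the board: `c1ccc([CH:6]=[N+:7]=[N-:8])cc1.COC[C:4]#[CH:2]>>COC[C:4]1=[CH:2][C@H:6](c2ccccc2)[N:7]=[N:8]1`. C6 carries a phenyl ring and one hydrogen, and it is bonded to N7, with N8 at the end of that chain. On the alkyne, C2 is the terminal carbon with its hydrogen, and C4 carries the methoxymethyl group. As drawn, from left to right, this step is a 1,3-dipolar cycloaddition of a diazo compound to an alkyne. We see C6-C2 and N8-C4 as the two new bonds, and C2-C4 is drawn triple on the left and double on the right, while C6-N7 goes from double to single. The product we draw is a ring of five atoms.

How high is the climb? The forecaster reasoned that the phenyl group leaves the dipole moderately stabilised. It reasoned that the alkyne has no activating group, so the gap between the reacting orbitals would be fairly large. That gap should push the barrier up, but the small alkyne should ask for little distortion, and that should keep the barrier from being extreme.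

Where does the step lead? The forecaster expected a strongly exothermic step, since a triple bond and a delocalised dipole would both be given up. The forecaster argued that the product ring would still gain a conjugated azo-alkene unit.

Now for numbers. Unless something else is named, an energy here is an electronic energy at ωB97M-V/def2-TZVP on geometries from B3LYP-D3(BJ)/def2-SVP in the gas phase and a barrier is counted from the separated molecules. The calculation gives a barrier that comes to 14.5 kcal/mol above the separated molecules, in electronic energy at ωB97M-V/def2-TZVP//B3LYP-D3(BJ)/def2-SVP in the gas phase. As to the climb, the blind forecast of 15.0 kcal/mol for the barrier in electronic energy above the separated molecules at ωB97M-V/def2-TZVP//B3LYP-D3(BJ)/def2-SVP in the gas phase proved 0.5 kcal/mol too high, which counts as a hit.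

Now we take the same geometries to other levels. The barrier in electronic energy above the separated molecules in the gas phase, always with the saddle point and the minima on both sides as optimised at B3LYP-D3(BJ)/def2-SVP, comes to 11.2 kcal/mol at B3LYP-D3(BJ)/def2-SVP, 16.6 kcal/mol at M06-2X/def2-TZVP, 14.8 kcal/mol at ωB97X-D/6-311+G(d,p), 16.6 kcal/mol at ωB97X-D/def2-TZVP and 14.5 kcal/mol at ωB97M-V/def2-TZVP. Taking the shifts one at a time, from B3LYP-D3(BJ)/def2-SVP to M06-2X/def2-TZVP//B3LYP-D3(BJ)/def2-SVP the barrier, counted from the separated molecules, rises by 5.4 kcal/mol; both barriers are in electronic energy in the gas phase. Next, from B3LYP-D3(BJ)/def2-SVP to ωB97X-D/6-311+G(d,p)//B3LYP-D3(BJ)/def2-SVP the barrier, counted from the separated molecules, rises by 3.6 kcal/mol; both barriers are in electronic energy in the gas phase. Then, from B3LYP-D3(BJ)/def2-SVP to ωB97X-D/def2-TZVP//B3LYP-D3(BJ)/def2-SVP the barrier, counted from the separated molecules, rises by 5.4 kcal/mol; both barriers are in electronic energy in the gas phase.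

We add the solvent models now. For acetonitrile, at B3LYP-D3(BJ)/def2-SVP, in electronic energy, a conductor-like polarizable continuum model of acetonitrile in place of the gas phase raises the barrier, counted from the separated molecules, by 1.3 kcal/mol. With the second model of that solvent, at B3LYP-D3(BJ)/def2-SVP, in electronic energy, the SMD (solvation model based on density) continuum model of acetonitrile in place of the gas phase moves the barrier, counted from the separated molecules, by 0.7 kcal/mol: the two values count as about the same. Turning to toluene, at B3LYP-D3(BJ)/def2-SVP, in electronic energy, a conductor-like polarizable continuum model of toluene in place of the gas phase moves the barrier, counted from the separated molecules, by 0.8 kcal/mol: the two values count as about the same. We close the solvents with the second model of toluene: at B3LYP-D3(BJ)/def2-SVP, in electronic energy, the SMD (solvation model based on density) continuum model of toluene in place of the gas phase moves the barrier, counted from the separated molecules, by 0.3 kcal/mol: the two values count as about the same.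

The step ends with a -45.3 kcal/mol reaction energy between the minima at the two ends of the path, in electronic energy at B3LYP-D3(BJ)/def2-SVP in the gas phase. It also has a -50.2 kcal/mol reaction energy between the minima at the two ends of the path, in electronic energy at ωB97M-V/def2-TZVP//B3LYP-D3(BJ)/def2-SVP in the gas phase. We also get a -54.5 kcal/mol reaction energy between the separate, relaxed molecules of the two sides, in electronic energy at ωB97M-V/def2-TZVP//B3LYP-D3(BJ)/def2-SVP in the gas phase. The blind forecast of -45.0 kcal/mol for the reaction energy in electronic energy between the separate, relaxed molecules of the two sides at ωB97M-V/def2-TZVP//B3LYP-D3(BJ)/def2-SVP in the gas phase proved 9.5 kcal/mol too high.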